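`C[N:8](C)[CH2:3][C@H:4](N)[C:7]#N`

Begin with the ring of four reacting atoms at the saddle point, N8, C3, C4 and C7, in this step: `C[N:8](C)[CH2:3][C@H:4](N)[C:7]#N>>N[CH:4]=[CH2:3].C[N:8](C)[C:7]#N`. The steps classed with this one are steps that start from one molecule, taken from two public data sets and computed anew; they share one pattern of bonds with it: a carbon-nitrogen bond forms, a carbon-carbon bond breaks, a carbon-nitrogen bond breaks and a carbon-carbon single bond becomes a double bond. For the class it counts which bonds change and which of them share an atom, nothing else in the molecule; no member has more than 10 non-hydrogen atoms.

What do you have on the left? One open-chain molecule with a backbone of two carbons. C3 is a methylene carbon, joined to C4 and to N8, the nitrogen of a dimethylamino group. C4 is a stereocentre: it bears one hydrogen, a primary amino group and C7, the carbon of the cyano group. So the dimethylamino nitrogen and the cyano carbon stand on neighbouring carbons, one on each end of C4-C3.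

Which bonds change? N8-C7 forms, joining the dimethylamino nitrogen to the cyano carbon. C4-C7 breaks, and the stereocentre is left without its cyano group. C3-N8 breaks, and the methylene carbon is left without its nitrogen. C4-C3 rises to a double bond.

And what comes out? Two molecules. In `[CH2:3]=[CH:4]N` the new double bond joins C3, now a terminal methylene carbon, to C4, which bears the amino group and one hydrogen and is a stereocentre no longer. In `C[N:8](C)[C:7]#N` the new bond joins N8, with its two methyl groups, to C7.

One level throughout, B3LYP-D3(BJ)/def2-SVP, geometries and harmonic frequencies included; 298.15 K, an ideal gas at 1 atm; in this class one molecule passes through the saddle point; each barrier is taken from the minimum at the reactant end of the path. A Gibbs free energy of activation adds to the electronic barrier the changes in zero-point energy, thermal enthalpy and, times minus the temperature, entropy. In electronic energy the barrier is 70.8 kcal/mol, in free energy 69.3 kcal/mol: this step's correction comes to -1.5 kcal/mol. In the 387 steps counted for this class the median correction is -1.9 kcal/mol, four in five from -3.4 kcal/mol to -0.8 kcal/mol; this step's correction lies inside that range. A margin of 1.5 kcal/mol around the electronic barrier less 1.9 kcal/mol took in at least four in five of these steps: keep it for a further step. 70.8 kcal/mol less 1.9 kcal/mol leaves 68.9 kcal/mol; computed: 69.3 kcal/mol; the gap, 0.4 kcal/mol, lies inside the margin.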